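One reactant is `CC(=O)/[CH:2]=[N+:6](\C)[CH2-:5]`. Its central atom N6 bears a methyl group and the formal positive charge, and it is bonded to two carbons. C2 bears an acetyl group and one hydrogen, and it is joined to N6 by a double bond. C5 is a bare methylene end with the formal negative charge. The other reactant is `N#C/[CH:7]=[CH:9]/C#N`. Its double bond C7-C9 is trans as drawn, and C7 and C9 each bear one cyano group and one hydrogen. On path 1 the reaction is `CC(=O)/[CH:2]=[N+:6](\C)[CH2-:5].N#C/[CH:7]=[CH:9]/C#N>>CC(=O)[C@H:2]1[N:6](C)[CH2:5][C@H:9](C#N)[C@H:7]1C#N`. Two bonds form, C2-C7 and C5-C9, and C7-C9 and C2-N6 each drop to a single bond. The product holds a ring of five atoms, one nitrogen and four carbons. Around that ring the atoms run C2, N6, C5, C9, C7, and the acetyl group, the methyl group and both cyano groups stay on it as substituents.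

The fork lies in the arrangement of this ring and not in its bonds. Path 1 ends at `CC(=O)[C@@H:2]1[C@H:7](C#N)[C@@H:9](C#N)[CH2:5][N:6]1C`, and path 2 ends at `CC(=O)[C@H:2]1[C@H:7](C#N)[C@@H:9](C#N)[CH2:5][N:6]1C`. The two products are written alike at C7 and C9, and they differ in the configuration at C2, the carbon with the acetyl group. Both transition states have the acetyl carbonyl group s-cis to the C2-N6 double bond.

The forecaster reasoned that the acetyl group on C2 would be the group that matters. It thought that the cyano group on C7 would gain some attraction on path 1 from the conjugated acetyl-bearing end and from the nearby positively polarised nitrogen. On path 2 the other cyano group would gain little at the bare methylene end, and the cyano group on C7 would be pushed toward the acetyl methyl. The forecaster judged that the effects on the two sides would compete. It expected that path 1 would have the lower barrier by a stated gap.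

Energies are given in electronic energy at ωB97M-V/def2-TZVP//B3LYP-D3(BJ)/def2-SVP in the gas phase, unless something else is named, and a barrier is counted from the separated molecules. On the order of the two barriers, the blind forecast that path 1 would have the lower barrier does not hold: the barrier in electronic energy above the separated molecules at ωB97M-V/def2-TZVP//B3LYP-D3(BJ)/def2-SVP in the gas phase on path 2, -8.2 kcal/mol, is lower than that on path 1, -6.7 kcal/mol. The blind forecast of 1.5 kcal/mol for the gap by which path 1 would lie below the other, both barriers taken in electronic energy above the separated molecules at ωB97M-V/def2-TZVP//B3LYP-D3(BJ)/def2-SVP in the gas phase, came out 3.0 kcal/mol too large.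

Set side by side, the barrier in electronic energy above the separated molecules at ωB97M-V/def2-TZVP//B3LYP-D3(BJ)/def2-SVP in the gas phase of path 2 lies 1.5 kcal/mol below that of path 1. Path 2 is favoured over path 1, of the paths computed.

Each path passes through one saddle point on the way to its ring. The questions there concern the two forming bonds, C2-C7 and C5-C9, and the four carbons at their ends. The charges are IAO charges and the bond orders are of Wiberg's kind, in the IAO basis, at B3LYP-D3(BJ)/def2-SVP. For the position of the saddle points along the paths, the transition state is early in both paths. Across the two structures, the two paths are about the same in the share of its change in bond order that C2-C7 has made, the share of its change in bond order that C5-C9 has made, the charge on C2, the charge on C5, the charge on C7 and the charge on C9, all at the transition state.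

The two products are the next point of comparison. They share every bond and part only at C2. For the overall step, the reaction energy in electronic energy between the separate, relaxed molecules of the two sides at ωB97M-V/def2-TZVP//B3LYP-D3(BJ)/def2-SVP in the gas phase on path 1, -60.1 kcal/mol, and that on path 2, -60.2 kcal/mol, are about the same. The last comparison stays with the saddle points and turns to the functional and basis set of the geometries themselves: the barrier in electronic energy above the separated molecules at B3LYP-D3(BJ)/def2-SVP in the gas phase on path 1, -9.7 kcal/mol, is higher than that on path 2, -11.6 kcal/mol.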